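Which carbon of the alkyne `Clc1cccc(C[C:5]#[CH:8])c1` ends up bonded to sulfur when `C[S:4][OH:3]` adds across it: C8, the terminal carbon with its single hydrogen, or C5, the inner carbon that carries the chlorobenzyl group? The partner has a methyl group and a hydroxyl group on S4, and O3-H3 breaks on either branch. O3 stays on S4 as the oxygen of the product, while H3 goes to whichever alkyne carbon S4 leaves open.

One branch is drawn as `Clc1cccc(C[C:5]#[CH:8])c1.C[S:4][OH:3]>>C[S@@:4](/[CH:8]=[CH:5]/Cc1cccc(Cl)c1)=[O:3]`. Here C8-S4 forms and C5-H3 forms, and the product `C[S@](=O)/C=C/Cc1cccc(Cl)c1` has sulfur and the chlorobenzyl group on opposite alkene carbons. The other branch is drawn as `Clc1cccc(C[C:5]#[CH:8])c1.C[S:4][OH:3]>>C[S@:4]([C:5](Cc1cccc(Cl)c1)=[CH2:8])=[O:3]`. Here C5-S4 forms and C8-H3 forms, and the product `[CH2:8]=[C:5](Cc1cccc(Cl)c1)[S@@:4](C)=[O:3]` has sulfur and the chlorobenzyl group on one carbon, C5, beside a terminal methylene end. In both drawings C5-C8 is a triple bond in the alkyne and a double bond in the product, and O3-S4 rises from a single bond to a double bond. The two products are isomers, and the two branches start from the same pair of molecules.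

For the saddle points of both branches, charges are IAO charges and bond orders are Wiberg bond orders in the IAO basis, at B3LYP-D3(BJ)/def2-SVP. Three questions stand open. How far have the bonds to H3 come at each transition state? How high does each transition state stand above the two starting molecules? And what charges do C5 and C8 carry at each saddle point?

Take the branch that joins S4 to C8. H3 travels from O3 to C5 there, and at the transition state of the sulfur at less substituted carbon path, O3-H3 and C5-H3 are about equally far along. On the branch that joins S4 to C5, H3 travels from O3 to C8, and O3-H3 and C8-H3 are about equally far along at the transition state of the sulfur at more substituted carbon path. As for the place of the saddle point on each path, the transition state is central in both paths.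

Now the heights of these saddle points. For all energies here, the level is ωB97M-V/def2-TZVP//B3LYP-D3(BJ)/def2-SVP in the gas phase, the energies are given in electronic energy and a barrier is counted from the separated molecules, unless something else is named. Set side by side, going from the sulfur at more substituted carbon path to the sulfur at less substituted carbon path raises the barrier in electronic energy above the separated molecules at ωB97M-V/def2-TZVP//B3LYP-D3(BJ)/def2-SVP in the gas phase by 5.6 kcal/mol, from 9.9 kcal/mol to 15.5 kcal/mol. The sulfur at more substituted carbon path is favoured over the sulfur at less substituted carbon path, of the paths computed. Turning to the products, the reaction energy in electronic energy between the separate, relaxed molecules of the two sides at ωB97M-V/def2-TZVP//B3LYP-D3(BJ)/def2-SVP in the gas phase on the sulfur at more substituted carbon path, -32.7 kcal/mol, and that on the sulfur at less substituted carbon path, -32.5 kcal/mol, are about the same.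

What tells the two saddle points apart? The two paths are about the same in the mean share of their change in bond order that the three forming and breaking bonds have made, the charge on S4, the charge on O3, the charge on H3 and the synchronicity, all at the transition state. That leaves the alkyne carbons to look at. The branch to C8 shows a charge of -0.17 e on C5 at the transition state of the sulfur at less substituted carbon path and a charge of -0.21 e on C8. The branch to C5 shows a charge of -0.36 e on C8 at the transition state of the sulfur at more substituted carbon path and a charge of -0.03 e on C5. For the same two transition states, the barrier in electronic energy above the separated molecules at B3LYP-D3(BJ)/def2-SVP in the gas phase on the sulfur at more substituted carbon path, 3.5 kcal/mol, is lower than that on the sulfur at less substituted carbon path, 8.7 kcal/mol.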